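What stands on the reacting atoms? In `C=CC[N+:2](=[CH2:7])[O-:1]` the carbon C7 is a bare methylene end, doubly bonded to N2, which bears the oxide oxygen O1 and an allyl group. In `COC(=O)O[CH:3]=[CH2:4]` the alkene carbon C3 bears the oxygen of a methyl carbonate group, and C4 is an unsubstituted methylene end.

Which bonds must change to reach `C=CC[N:2]1[CH2:7][C@@H:3](OC(=O)OC)[CH2:4][O:1]1`? C7-C3 forms and O1-C4 forms. C7-N2 drops to a single bond, and C3-C4 drops to a single bond. The product holds a ring of five atoms, in which C3 with its carbonate group stands next to C7 and C4 stands next to O1. At the saddle point the reacting atoms form a ring of five atoms, and its shape is exo.

How high would one put the climb from the structures alone? The forecaster reasoned that a dipole with an unsubstituted carbon end should approach the alkene easily. It reasoned that the carbonate oxygen would feed density into the double bond, while the ester part would take some of it back. The forecaster judged that this orientation, with the dipole oxygen going to the terminal carbon, should be the electronically poorer match, so that the barrier would lie somewhat above that of the other orientation. For the reaction energy, the forecaster argued that trading two pi bonds for two sigma bonds in an easy ring should release a good deal of energy.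

A convention comes before any energy: unless something else is named, an energy here is an electronic energy at ωB97M-V/def2-TZVP on geometries from B3LYP-D3(BJ)/def2-SVP in the gas phase, and a barrier is counted from the separated molecules. For this saddle point the calculation finds a barrier in electronic energy above the separated molecules at ωB97M-V/def2-TZVP//B3LYP-D3(BJ)/def2-SVP in the gas phase that comes to 13.4 kcal/mol. On the height of the climb, the blind forecast of 15.5 kcal/mol for the barrier in electronic energy above the separated molecules at ωB97M-V/def2-TZVP//B3LYP-D3(BJ)/def2-SVP in the gas phase lies 2.1 kcal/mol over the calculated value. The blind forecast of -31.0 kcal/mol for the reaction energy in electronic energy between the separate, relaxed molecules of the two sides at ωB97M-V/def2-TZVP//B3LYP-D3(BJ)/def2-SVP in the gas phase lies 5.3 kcal/mol over the calculated value.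

What does the same saddle point cost in other kinds of energy? With the vibrations' lowest level counted in, going from electronic energy to electronic energy with zero-point energy at B3LYP-D3(BJ)/def2-SVP in the gas phase raises the barrier, counted from the separated molecules, by 1.5 kcal/mol. The enthalpy of activation is the gap in heat content between the saddle point and the starting molecules, thermal energy of motion included. For that kind, going from electronic energy to enthalpy at B3LYP-D3(BJ)/def2-SVP in the gas phase moves the barrier, counted from the separated molecules, by 0.8 kcal/mol, which counts as about the same.

What of the free energy? In the harmonic treatment, going from electronic energy to free energy (harmonic, 1 atm) at B3LYP-D3(BJ)/def2-SVP in the gas phase raises the barrier, counted from the separated molecules, by 14.4 kcal/mol. With the other treatment of the low modes, going from electronic energy to free energy (low modes after Grimme, 1 atm) at B3LYP-D3(BJ)/def2-SVP in the gas phase raises the barrier, counted from the separated molecules, by 15.3 kcal/mol. Changing the standard state as well leaves a barrier in free energy (low modes after Grimme, 1 M) above the separated molecules at ωB97M-V/def2-TZVP//B3LYP-D3(BJ)/def2-SVP in the gas phase that comes to 26.8 kcal/mol.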